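On the reacting atoms of `C/[N:1]=[N+:5](\C)[N-:7]C(=O)C(F)(F)F.[CH:3]#[CH:9]>>C[N:1]1[N:5](C)[N:7](C(=O)C(F)(F)F)[CH:9]=[CH:3]1` the groups can be read straight off the drawing. N1 and N5 each bear a methyl group, N7 bears the trifluoroacetyl group, and C3 and C9 bear hydrogen alone. N5 carries the formal positive charge and N7 the formal negative charge.

What has to change? Two bonds must form, N1-C3 and N7-C9, and N1-N5 drops to a single bond while C3-C9 drops to a double bond. The product ring holds five atoms: N1, N5, N7, C9 and C3. As drawn, from left to right, this step is a 1,3-dipolar cycloaddition of an azimine to an alkyne.

What barrier should such a step have? The forecaster reasoned that delocalization of the charge on N7 into the trifluoroacetyl group would steady the reactant and would be partly sacrificed on the way up. It thought that acetylene had no low-lying empty orbital to help. The forecaster argued that the weak nitrogen-nitrogen pi bonding and charge separation of the dipole would offset this.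

And what should the step release? The forecaster reasoned that two strong carbon-nitrogen single bonds would replace a carbon-carbon pi bond and a weak nitrogen-nitrogen pi bond. It expected the neutralized dipole to add to that gain. Lone-pair repulsion along the three adjacent nitrogens and the lost conjugation of N7 with the carbonyl should stand against it, though the forecaster was mistaken to count that conjugation as lost: it is only weakened, since N7 is an amide nitrogen in the product.

How high is the saddle point, then? Here barriers are counted from the separated molecules; unless something else is named they are given in electronic energy, in the gas phase, at ωB97M-V/def2-TZVP//B3LYP-D3(BJ)/def2-SVP. The calculation assigns the step a 12.3 kcal/mol barrier in electronic energy above the separated molecules at ωB97M-V/def2-TZVP//B3LYP-D3(BJ)/def2-SVP in the gas phase. The blind forecast of 16.0 kcal/mol for the barrier in electronic energy above the separated molecules at ωB97M-V/def2-TZVP//B3LYP-D3(BJ)/def2-SVP in the gas phase was 3.7 kcal/mol too high.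

Does the kind of energy alter that figure? Zero-point energy is the vibrational energy that a molecule keeps even in its lowest state. With that term included, the step has a 13.4 kcal/mol barrier in electronic energy with zero-point energy above the separated molecules at ωB97M-V/def2-TZVP//B3LYP-D3(BJ)/def2-SVP in the gas phase. Next comes a 12.4 kcal/mol barrier in enthalpy above the separated molecules at ωB97M-V/def2-TZVP//B3LYP-D3(BJ)/def2-SVP in the gas phase. The free energy brings a 24.5 kcal/mol barrier in free energy (harmonic, 1 atm) above the separated molecules at ωB97M-V/def2-TZVP//B3LYP-D3(BJ)/def2-SVP in the gas phase. Treating the low modes separately yields a 24.3 kcal/mol barrier in free energy (low modes after Grimme, 1 atm) above the separated molecules at ωB97M-V/def2-TZVP//B3LYP-D3(BJ)/def2-SVP in the gas phase. The other standard state yields a 22.7 kcal/mol barrier in free energy (harmonic, 1 M) above the separated molecules at ωB97M-V/def2-TZVP//B3LYP-D3(BJ)/def2-SVP in the gas phase. Both choices applied to the same saddle point yield a 22.4 kcal/mol barrier in free energy (low modes after Grimme, 1 M) above the separated molecules at ωB97M-V/def2-TZVP//B3LYP-D3(BJ)/def2-SVP in the gas phase.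

Does the starting point of the count matter as well? The computed path also shows a 16.5 kcal/mol barrier in electronic energy above the complex of the two partners at ωB97M-V/def2-TZVP//B3LYP-D3(BJ)/def2-SVP in the gas phase. The same zero carries a 19.7 kcal/mol barrier in free energy (harmonic, 1 atm) above the complex of the two partners at ωB97M-V/def2-TZVP//B3LYP-D3(BJ)/def2-SVP in the gas phase. The gap between the two zeros has a figure of its own. Counted from the complex of the two partners the barrier in electronic energy at B3LYP-D3(BJ)/def2-SVP in the gas phase is 6.2 kcal/mol higher than counted from the separated molecules. Keep basis-set superposition in mind: with a double-zeta basis, partners that sit close use each other's basis functions, so the complex and the saddle point both come out a few kcal/mol too low relative to the separated molecules.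

Where does the step lead? The path has a -52.2 kcal/mol reaction energy in electronic energy between the minima at the two ends of the path at ωB97M-V/def2-TZVP//B3LYP-D3(BJ)/def2-SVP in the gas phase. It also has a -54.1 kcal/mol reaction energy in electronic energy between the minima at the two ends of the path at B3LYP-D3(BJ)/def2-SVP in the gas phase. The two sides show a -61.0 kcal/mol reaction energy in electronic energy between the separate, relaxed molecules of the two sides at ωB97M-V/def2-TZVP//B3LYP-D3(BJ)/def2-SVP in the gas phase. The blind forecast of -48.0 kcal/mol for the reaction energy in electronic energy between the separate, relaxed molecules of the two sides at ωB97M-V/def2-TZVP//B3LYP-D3(BJ)/def2-SVP in the gas phase was 13.0 kcal/mol too high.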